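Here is the reaction as drawn, and I want you to read off which groups sit on or next to the reacting atoms: `CC(=O)[C@@]1(C)C[C@H:1]2[CH:3]=[N:8][C@@H:4]1[N:9]=[N:5]2>>CC(=O)[C@@]1(C)C[CH:1]=[CH:3][N:8]=[CH:4]1.[N:5]#[N:9]`. As drawn, from left to right, this step is a retro-Diels-Alder loss of dinitrogen from the bicyclic adduct of an azine and an alkene. So what do you see at the reacting atoms? C1 and C4 are the two bridgeheads of the reactant, and each carries one hydrogen. C3 carries one hydrogen as well, and N8, N5 and N9 carry none. Three bridges of two atoms each link C1 to C4: C3 with N8, N5 with N9, and a pair of carbons that have no label. Which carbons are those? Next to C1 stands a methylene carbon. Next to C4 stands a quaternary carbon that holds a methyl group and an acetyl group. You will find no formal charge anywhere in the drawing.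

Now, which bonds change? C1-N5 breaks and N9-C4 breaks, so the bridge of N5 and N9 ends up as a separate molecule. In the same step N5-N9 rises to a triple bond. And what happens in the bridge of C3 and N8? N8-C3 drops to a single bond, C4-N8 rises to a double bond, and C1-C3 rises to a double bond.

What is new on the right? You now have one ring of six atoms with one nitrogen in it, beside free dinitrogen. C1 and C4 each bear one hydrogen and two ring neighbours, and the methyl and acetyl groups sit on their quaternary carbon as they do on the left.

In this class one molecule passes through the saddle point; level, geometries and harmonic frequencies: B3LYP-D3(BJ)/def2-SVP; an ideal gas, 298.15 K, 1 atm; barriers count from the reactant at its lowest located minimum. A Gibbs free energy of activation adds to the electronic barrier the changes in zero-point energy, thermal enthalpy and, times minus the temperature, entropy. 7.9 kcal/mol in electronic energy, 5.6 kcal/mol in free energy: a correction of -2.3 kcal/mol. By itself the entropy term is -0.6 kcal/mol: on one molecule's way to the saddle point, translation and nearly all rotation stay as they were. Four in five of 214 counted reactions of the class show a correction from -2.4 kcal/mol to -1.9 kcal/mol, median -2.2 kcal/mol; here it lies inside that range. Among these reactions a correction of -2.2 kcal/mol brought the electronic barrier to the one in free energy, within a margin of 0.3 kcal/mol, in at least four cases in five. What the median correction gives here, 5.7 kcal/mol, misses the computed 5.6 kcal/mol by 0.1 kcal/mol: inside the margin.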